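`CC(=O)c1ccc([C@@H:2]2[CH2:6][C:5](=O)[O:7]2)cc1>>CC(=O)c1ccc([CH:2]=[O:7])cc1.O=[C:5]=[CH2:6]`

`CCC[C@H:2]1[CH2:6][C:5](=O)[O:7]1>>CCC[CH:2]=[O:7].O=[C:5]=[CH2:6]`

As drawn, from left to right, either reaction is a [2+2] cycloreversion of a beta-lactone to a ketene and a carbonyl compound.

Both reactions share the same reacting atoms and the same bond changes. Each reactant holds a four-membered lactone ring. The ring runs C2, C6, C5, O7: C2 is bonded to the ring oxygen O7, C6 is a methylene carbon, and C5 is the carbonyl carbon with its exocyclic oxygen. C2 also bears one hydrogen and is a stereocentre as drawn. Two ring bonds break, C6-C2 and O7-C5, and C6-C5 and C2-O7 each rise to a double bond. The one group that is changed sits directly on C2, an atom that loses a ring bond. In the 4-acetylphenyl member this group is a benzene ring with an acetyl group at the para position. In the propyl member it is an unbranched chain of three carbons. Both members give ketene, built from C6, C5 and the carbonyl oxygen on C5. The second product holds C2 and O7 as an aldehyde group: an aromatic aldehyde that retains the acetyl group for the 4-acetylphenyl member, and butanal for the propyl member.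

The level and the medium stay the same throughout: B3LYP-D3(BJ)/def2-SVP, in the gas phase; each structure is optimised at B3LYP-D3(BJ)/def2-SVP, and the harmonic frequencies are computed on it at the same level; both members' barriers are counted from the reactant at its lowest located minimum; at 1.0 kcal/mol or less a gap counts as too close to call; a zero-point-corrected energy holds the electronic energy and the zero-point energy of the harmonic vibrations. The 4-acetylphenyl member's barrier stands at 49.3 kcal/mol and the propyl member's at 54.1 kcal/mol in electronic energy, a gap of 4.8 kcal/mol with the 4-acetylphenyl member as the lower. In the zero-point-corrected energy one finds a barrier of 46.3 kcal/mol for the 4-acetylphenyl member and of 50.8 kcal/mol for the propyl member; the 4-acetylphenyl member's is the lower by 4.5 kcal/mol. The barriers move by -3.0 kcal/mol for the 4-acetylphenyl member and by -3.3 kcal/mol for the propyl member between electronic energy and the zero-point-corrected energy; the gap, the propyl member's barrier less the 4-acetylphenyl member's, goes from +4.8 kcal/mol to +4.5 kcal/mol: a move of 0.3 kcal/mol. For the 170 pairs counted in this class, which 138 reactions make up, a barrier's move has a median size of 3.0 kcal/mol, a gap's move one of 0.2 kcal/mol, and eight of ten gaps move by no more than 0.5 kcal/mol; among the 129 pairs with a called gap in electronic energy the order is the same in the zero-point-corrected energy for 124, the other way round for none and too close to call for 5; this pair is one of those counted. As for a further pair of this class, the gap in the zero-point-corrected energy is estimated as the gap in electronic energy, plus or minus 0.5 kcal/mol in eight cases of ten; against a gap's 0.2 kcal/mol, a barrier's own median move is 3.0 kcal/mol: twice as much or more; these numbers are on the change of the kind of energy alone, not on how true the harmonic treatment is. This pair's gap moves by 0.3 kcal/mol, within the allowance of 0.5 kcal/mol; the order of the two holds, with the 4-acetylphenyl member the lower in electronic energy as in the zero-point-corrected energy.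

How often such an estimate holds was counted on some computed cases of the class; for further cases it may hold less often.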